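The reaction as drawn is `COc1ccc(F)cc1C(C)(C)C[C@@](Cc1cccc(C)c1)(C(F)(F)F)[OH:8].Cn1cc[n+:1]([C:7](C)=O)c1.CC(=O)[O-:9]>>COc1ccc(F)cc1C(C)(C)C[C@@](Cc1cccc(C)c1)(C(F)(F)F)[O:8][C:7](C)=O.CC(=O)[OH:9].Cn1cc[n:1]c1`. In the substrate, O8 is the hydroxyl oxygen and H8 is its hydrogen. The carbon bearing O8 also carries a trifluoromethyl group, a benzyl group with a methyl on its ring, and a methylene group. That methylene links to a quaternary carbon with two methyl groups and an aryl ring bearing methoxy and fluoro substituents. In the acetyl methylimidazolium, C7 is the carbonyl carbon of the acetyl group and is bonded to N1, which carries the formal positive charge. The five-membered ring has a methyl group on its other nitrogen. The acetate carries its formal negative charge on O9. Between the two sides, O8-C7 forms and C7-N1 breaks at the acetyl carbon, while O8-H8 breaks and H8-O9 forms at the proton. In the products, O8 carries the acetyl group, O9 carries the former H8, and the ring around N1 is neutral. What happens here is an acyl transfer from an acyl imidazolium ion to an alcohol, with a carboxylate taking the proton.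

Two pairs of bonds therefore invite comparison. At C7, how does the new bond to O8 compare with the bond to N1? At H8, is the proton closer to O8 or to O9? For the bonds that break, the computation shows C7-N1 of length 1.46 Å at the reactant end of the path and an O8-H8 distance of 1.01 Å at the start of the path. The saddle point shows O8-C7 of length 1.96 Å and H8-O9 at 1.04 Å and C7-N1 at 1.52 Å and O8-H8 at 1.52 Å. For the bonds that form, the optimised structures have O8-C7 measuring 1.37 Å in the path's last minimum and an H8-O9 distance of 0.98 Å at the path's product end.

Lengths alone leave open how much of each bond is present. In what comes next, Wiberg bond orders come from GFN2-xTB. The new bonds carry O8-C7 with a bond order of 0.35 at the transition state and H8-O9 with a bond order of 0.68. The bonds that break carry C7-N1 with a bond order of 0.81 and O8-H8 with a bond order of 0.14.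

How high is the barrier, and where does the energy of the products lie? For the energies, gas-phase electronic energy is meant, measured from the starting minimum; at the reactant end the molecules lie together as a single complex. A neural network potential named OrbMol v2 provided the coordinates and energies. The potential imitates ωB97M-V with def2-TZVPD. The electronic energies were corrected by a small network trained on like steps at the potential's target DFT level. The calculation places this step at a barrier of 10.3 kcal/mol. On the product side stands a reaction energy that comes to -11.2 kcal/mol between the minima at either end, where the products stay together as one complex. The start is one located arrangement of the partners, in one conformer, which need not be the lowest. The electronic energies hold no zero-point energy, and a hydrogen moves in this step. The path ends with the imidazole off the carbon, and a shallow adduct in between cannot be ruled out at the reference level.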